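Which bonds have to be made and broken, named by their atom labels, in this reaction: `COc1cccc([C:2]2=[C:6](C)[CH2:1][O:4][C:3](=O)[CH2:5]2)c1>>COc1cccc([C:2]([C:6](C)=[CH2:1])=[CH2:5])c1.O=[C:3]=[O:4]`?

The step drawn here, read from left to right, is a retro-hetero-Diels-Alder loss of carbon dioxide from a 3,6-dihydro-2-pyranone to a diene.

Two bonds break, C5-C3 and C1-O4, and no bond forms between atoms that are apart in the reactant. The remaining changes are changes of bond order among atoms already joined.

Now take the reactant, `COc1cccc([C:2]2=[C:6](C)[CH2:1][O:4][C:3](=O)[CH2:5]2)c1`. It holds a lactone ring of six atoms, and walking round it gives C2, C6, C1, O4, C3, C5 and back to C2. C2 and C6 are joined by the ring's double bond. C2 carries a benzene ring with a methoxy group meta to the point of attachment, and C6 carries a methyl group. C1 is a methylene group between C6 and O4, and C5 is a methylene group between C2 and C3. C3 is the carbonyl carbon of the ring's ester group, bonded to its carbonyl oxygen and to O4.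

Loss of C5-C3 leaves C3 bonded to oxygen alone. O4-C3 rises to a double bond, and C3 departs with both its oxygens as carbon dioxide, `O=[C:3]=[O:4]`. Loss of C1-O4 takes the oxygen off C1. C6-C1 rises to a double bond, C5-C2 rises to a double bond, and C2-C6 drops to a single bond. The organic product is the open-chain diene `[CH2:1]=[C:6](C)[C:2](=[CH2:5])c1cccc(OC)c1`, in which C1 and C5 are terminal methylene groups. C2 keeps the methoxyphenyl group and C6 keeps the methyl group. No hydrogen atom moves in this step.

The geometries come from B3LYP-D3(BJ)/def2-SVP; the barriers, electronic energies in the gas phase, count from the reactant at its lowest located minimum. 36.4 kcal/mol at B3LYP-D3(BJ)/def2-SVP, 42.7 kcal/mol at ωB97M-V/def2-TZVP: this step's barrier moves by +6.3 kcal/mol between the two. For that change the class's median is +5.8 kcal/mol over 476 steps computed alike; eight of ten lie between +4.9 kcal/mol and +7.3 kcal/mol; this step lies inside that span. For a next step of this class computed alike: add the class's median to the barrier at B3LYP-D3(BJ)/def2-SVP and allow for 1.5 kcal/mol: so near the sum came to the barrier at ωB97M-V/def2-TZVP in eight of ten or more of these steps. For this step the sum is 42.2 kcal/mol and the barrier at ωB97M-V/def2-TZVP 42.7 kcal/mol: 0.5 kcal/mol apart, within the allowance.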